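The forecaster could see the two structures, the list of bonds that change, the level and the medium. It could see no number of the calculation, neither an energy nor a length. The step is drawn as `O=C([C:1]#[CH:6])[C@H:4]1C[NH:9]1>>O=C1[C:1]2=[CH:6][NH:9]C[C@H:4]12`.

What do the drawings say by themselves? In the reactant a three-membered ring holds C4, N9 and a methylene carbon. C4 carries a carbonyl carbon, and that carbonyl carbon carries C1, the inner end of the triple bond C1-C6. C6 is the terminal carbon and bears one hydrogen. In the product C1, C4 and the carbonyl carbon make a new three-membered ring. C1, C6, N9, the methylene carbon and C4 make a five-membered ring, and the two rings share C1-C4. Two bonds form, C1-C4 and C6-N9, and one breaks, C4-N9. C1-C6 is drawn as a triple bond on the left and as a double bond on the right. N9 keeps its hydrogen.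

How hard should this step be? The forecaster reasoned that three bonds would have to change at once. It reasoned that a carbon-nitrogen bond of a small ring would have to break heterolytically with little stabilisation. It expected the new three-membered ring to have to be forged against the carbonyl. The forecaster inferred its figure for the barrier from these three costs.

What should the transition state look like? The forecaster thought the new small ring would cost more than the one consumed. It concluded that the step would be uphill and that the transition state should lie late, close to the product in look. The forecaster pictured C1-C4 as already fairly short at that point. It pictured C4-N9 as well stretched and still unsevered.

How high is the climb? For all that concerns energy, energies are given in electronic energy at M06-2X/def2-TZVP//B3LYP-D3(BJ)/def2-SVP in the gas phase, unless something else is named, and a barrier is counted from the minimum at the reactant end of the path. The calculation arrives at a barrier of 93.3 kcal/mol in electronic energy above the minimum at the reactant end of the path at M06-2X/def2-TZVP//B3LYP-D3(BJ)/def2-SVP in the gas phase. The blind forecast of 48.0 kcal/mol for the barrier in electronic energy above the minimum at the reactant end of the path at M06-2X/def2-TZVP//B3LYP-D3(BJ)/def2-SVP in the gas phase came out 45.3 kcal/mol too low. The two ends of the path are separated by a reaction energy in electronic energy between the minima at the two ends of the path at M06-2X/def2-TZVP//B3LYP-D3(BJ)/def2-SVP in the gas phase that comes to 5.3 kcal/mol.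

What do the changing bonds measure at the saddle point? There the reacting atoms C1, C4, N9 and C6 form a ring of four atoms. Take the new bond C1-C4. The path ends with C1-C4 measuring 1.55 Å at the product end of the path, and the optimised saddle point has C1-C4 measuring 2.32 Å at the transition state. The forecast of 2.05 Å for C1-C4 came out 0.27 Å too short.

Next comes the bond that breaks. The path opens with C4-N9 measuring 1.46 Å at the reactant end of the path, and the saddle point has C4-N9 measuring 1.86 Å at the transition state. The forecast of 2.15 Å for C4-N9 came out 0.29 Å too long.

C6-N9 is the remaining new bond. In the computed structure the saddle point has C6-N9 measuring 1.74 Å, and the path ends with C6-N9 measuring 1.35 Å at the product end of the path.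

How is charge shared among the four reacting atoms? By bond order is meant the Wiberg bond order in the IAO basis, by charge the IAO charge, at B3LYP-D3(BJ)/def2-SVP. C1 carries -0.06 e on C1 at the reactant end of the path and -0.32 e on C1 at the transition state. C4 carries -0.08 e on C4 at the reactant end of the path and 0.01 e on C4 at the transition state. C6 carries -0.15 e on C6 at the reactant end of the path and -0.08 e on C6 at the transition state. N9 carries -0.39 e on N9 at the reactant end of the path and -0.37 e on N9 at the transition state.

What remains is the look of the transition state. The saddle point has a bond order of 0.05 for C1-C4, a bond order of 0.63 for C6-N9 and a bond order of 0.59 for C4-N9. The bond between the two alkyne carbons, C1-C6, stands at a bond order of 2.03 for C1-C6. Along the path the bonds change in one stage. Along the path C1-C4 lags behind C6-N9, and along the path C4-N9 changes before C1-C4. C1-C4 has made 5% of its change in bond order at the transition state. C6-N9 has made 47% of its change in bond order, and C4-N9 has made 40% of its change in bond order. On average the three forming and breaking bonds stand at 31% of their change in bond order. The blind forecast that the transition state would be late does not hold: this is an early transition state.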